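Look at the structures with me, as a forecaster did who had nothing else. The forecaster thought at once of a fragmentation through four centres. You can read the bookkeeping off the drawing yourself. The starting molecule is `C[N:8]([N:1]=O)[CH:4](C)[C:3](=O)O`. It gives two fragments, `C/[N:8]=[CH:4]/C` and `O=[N:1][C:3](=O)O`. The carboxyl carbon C3 is bonded to C4 at the start and to the nitroso nitrogen N1 at the end. C4-C3 breaks, N8-N1 breaks, and C3-N1 forms. The atoms C3, C4, N8 and N1 are the ones that have to meet.

How high should the barrier be? The forecaster reasoned that a shift of a group through so small a ring is orbitally unfavourable. It expected a barrier above those of six-centre eliminations. The forecaster thought that the gain of the imine double bond would help somewhat. It also reasoned that the two oxygens on C3 could steady the travelling carboxyl group, while N8 would push electron density toward C4.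

Where on the path should the saddle point lie? The forecaster argued that the migrating carbon would have to hang about midway between C4 and N1. It expected the bond between the two nitrogens to be loosened at the same moment, so it guessed a central transition state.

And the lengths? The forecaster expected C4-C3 to be clearly stretched. It pictured N8-N1 as weak and, mistakenly, as already long in the reactant (a nitrosamine's N-N bond is short, with partial double-bond character), so it expected a marked stretch there too.

Now turn to the calculation, geometry first. What does the saddle point look like? The reacting atoms form a ring of four atoms, and the path has a single stage. Start with the bond from C4 to the carboxyl carbon. The optimised structures show a C4-C3 distance of 1.55 Å at the reactant end of the path and a C4-C3 distance of 2.03 Å at the transition state. On this length, the forecast of 2.10 Å for C4-C3 was 0.07 Å too long, which counts as a hit.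

Next, the bond between the two nitrogens. Here you find an N8-N1 distance of 1.31 Å at the reactant end of the path and an N8-N1 distance of 1.61 Å at the transition state. The forecast of 1.90 Å for N8-N1 was 0.29 Å too long.

What about the new bond? The carboxyl carbon approaches the nitroso nitrogen to a C3-N1 distance of 1.89 Å, and the separated fragment has a C3-N1 distance of 1.54 Å at the product end of the path.

Lengths alone do not tell you how far each bond has come. For that you need a second measure, and a word on its meaning: by bond order is meant the Wiberg bond order in the IAO basis, by charge the IAO charge, at B3LYP-D3(BJ)/def2-SVP. With that settled, C4-C3 has made 58% of its change in bond order at the transition state. For the nitrogen pair, N8-N1 has made 51% of its change in bond order, and C3-N1 has made 50% of its change in bond order. Over all of them, on average the three forming and breaking bonds stand at 53% of their change in bond order. As to the place of the saddle point on the path, the blind forecast that the transition state would be central holds: the transition state is central.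

That leaves the energy. Before you read any value, fix the convention: what follows is electronic energy at ωB97M-V/def2-TZVP on geometries from B3LYP-D3(BJ)/def2-SVP in the gas phase wherever nothing else is named, with each barrier counted from the minimum at the reactant end of the path. Is the fragmentation paid back at the product end? The calculation finds a reaction energy of 26.5 kcal/mol in electronic energy between the minima at the two ends of the path at ωB97M-V/def2-TZVP//B3LYP-D3(BJ)/def2-SVP in the gas phase. How high is the climb to the four-membered ring? Two functionals can be asked beforehand. One returns a barrier of 63.8 kcal/mol in electronic energy above the minimum at the reactant end of the path at B3LYP-D3(BJ)/def2-SVP in the gas phase. Another returns a barrier of 64.5 kcal/mol in electronic energy above the minimum at the reactant end of the path at M06-2X/def2-TZVP//B3LYP-D3(BJ)/def2-SVP in the gas phase. The third functional comes to a barrier of 64.8 kcal/mol in electronic energy above the minimum at the reactant end of the path at ωB97M-V/def2-TZVP//B3LYP-D3(BJ)/def2-SVP in the gas phase. For the height, the blind forecast of 52.0 kcal/mol for the barrier in electronic energy above the minimum at the reactant end of the path at ωB97M-V/def2-TZVP//B3LYP-D3(BJ)/def2-SVP in the gas phase was 12.8 kcal/mol too low.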